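How high is the barrier for `C[N:7](C)C.CC[S@@+:6](C)[CH3:5]>>C[N+:7](C)(C)[CH3:5].CC[S:6]C`, and what does its transition state look like?

Seeing only the structures, the forecaster thought of the methyl carbon C5 as the ideal case for attack from the back. Its three hydrogens should flatten easily on the way from S6 to N7. The forecaster expected the departing sulfur to make a good, soft leaving group with a long, polarizable bond to C5. The forecaster reasoned that the height of the barrier should be like that of other steps between a neutral nucleophile and an onium ion. For the geometry, the forecaster argued that both partial bonds should be stretched by a like fraction. The forecaster judged that N7-C5 would be the shorter of the two partial bonds because nitrogen is the smaller atom. The forecaster concluded that the transition state would be central because the two sides should be nearly balanced in energy and the methyl group should be essentially planar at the saddle.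

Keep those expectations in mind, and let us go through the calculation one item at a time, starting again from the drawing.

As drawn, from left to right, this step is a bimolecular transfer of an alkyl group from an onium salt to an amine.

Partner A is `C[N:7](C)C`, which bears N7, and partner B is `CC[S+:6](C)[CH3:5]`, which bears C5 and S6. Now read the drawing slowly, atom by atom. N7 carries three methyl groups and no formal charge. S6 carries an ethyl group and two methyl groups, and it bears the formal positive charge. One of those two methyl groups is C5, the carbon that travels. The bond N7-C5 forms and C5-S6 breaks. On the right, N7 bears the positive charge and four methyl groups, while S6 is neutral and keeps one ethyl and one methyl group.

The path has a single stage. That gives us three places to look at: the two ends and the transition state between them.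

Take the lengths as your first landmarks. The bond that must break appears in the optimised structure with C5-S6 measuring 1.81 Å at the reactant end of the path. The opposite end supplies the finished new bond, with N7-C5 measuring 1.50 Å at the product end of the path.

With those two landmarks in hand, turn to the forming bond, which comes in with N7-C5 measuring 2.14 Å at the transition state. The forecast of 2.10 Å for N7-C5 turned out 0.04 Å too short, which counts as a hit.

For the breaking bond, the calculation has C5-S6 measuring 2.24 Å. The forecast of 2.35 Å for C5-S6 turned out 0.11 Å too long, which counts as a hit.

Lengths describe the atoms, so now let us follow the electrons. Bond orders are Wiberg bond orders in the IAO basis and charges are IAO charges, at B3LYP-D3(BJ)/ma-def2-SVP (with p functions on hydrogen).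

Go through the three reacting atoms in turn, each with its two values side by side. The nitrogen shows -0.25 e on N7 at the reactant end of the path and then -0.11 e on N7 at the transition state. The travelling carbon shows -0.48 e on C5 at the reactant end of the path and then -0.30 e on C5 at the transition state. The sulfur shows 0.73 e on S6 at the reactant end of the path and then 0.37 e on S6 at the transition state.

Now count by molecule instead of by atom. Partner A has given up 0.31 e of charge at the transition state, and partner B has taken up 0.31 e of charge at the transition state.

The bonds themselves can be read the same way, and the calculation assigns a bond order of 0.35 for N7-C5 at the transition state and a bond order of 0.55 for C5-S6. Measured against the two ends of the path, N7-C5 has covered 36% of the way to its product bond order. For the bond to sulfur, C5-S6 has covered 44% of the way to its product bond order. On average the two forming and breaking bonds stand at 40% of their change in bond order.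

That brings us to the look of the transition state that you asked about. The blind forecast that the transition state would be central holds: the transition state is central.

Now for the energies, and here we need one convention. Unless the sentence names something else, read every energy as electronic energy at PBE0-D3(BJ)/def2-TZVP on geometries from B3LYP-D3(BJ)/ma-def2-SVP (with p functions on hydrogen) in a conductor-like polarizable continuum model of acetonitrile and every barrier as measured from the separated molecules; the geometries were optimised in that medium too.

Begin with the price of bending each molecule into its shape at the saddle. The electronic distortion energy of partner A at B3LYP-D3(BJ)/ma-def2-SVP (with p functions on hydrogen) in a conductor-like polarizable continuum model of acetonitrile, 0.3 kcal/mol, is smaller than that of partner B, 22.8 kcal/mol.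

Against that price stands an electronic interaction energy of -12.7 kcal/mol between the two distorted partners at the transition state at B3LYP-D3(BJ)/ma-def2-SVP (with p functions on hydrogen) in a conductor-like polarizable continuum model of acetonitrile.

Next comes the part played by the surrounding medium, which we can follow across three media. The barrier, counted from the separated molecules, rises by 9.1 kcal/mol on the way from the gas phase into a conductor-like polarizable continuum model of dichloromethane, at B3LYP-D3(BJ)/ma-def2-SVP (with p functions on hydrogen), both on the geometries optimised in a conductor-like polarizable continuum model of acetonitrile, in electronic energy. The barrier, counted from the separated molecules, rises by 9.9 kcal/mol on the way from the gas phase into a conductor-like polarizable continuum model of acetonitrile, at B3LYP-D3(BJ)/ma-def2-SVP (with p functions on hydrogen), both on the geometries optimised in a conductor-like polarizable continuum model of acetonitrile, in electronic energy. The barrier, counted from the separated molecules, rises by 10.1 kcal/mol on the way from the gas phase into a conductor-like polarizable continuum model of water, at B3LYP-D3(BJ)/ma-def2-SVP (with p functions on hydrogen), both on the geometries optimised in a conductor-like polarizable continuum model of acetonitrile, in electronic energy.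

Then compare the two sides of the arrow, where the calculation arrives at a reaction energy that comes to -15.7 kcal/mol between the separate, relaxed molecules of the two sides, in electronic energy at PBE0-D3(BJ)/def2-TZVP//B3LYP-D3(BJ)/ma-def2-SVP (with p functions on hydrogen) in a conductor-like polarizable continuum model of acetonitrile. At this level, the step runs further downhill than the forecaster's guess of two nearly balanced sides.

Last comes the height itself, the first half of your question. In the calculation, the barrier in electronic energy above the separated molecules in a conductor-like polarizable continuum model of acetonitrile, always with the saddle point and the minima on both sides as optimised at B3LYP-D3(BJ)/ma-def2-SVP (with p functions on hydrogen), comes to 10.5 kcal/mol at B3LYP-D3(BJ)/ma-def2-SVP (with p functions on hydrogen), 12.6 kcal/mol at B3LYP-D3(BJ)/def2-TZVP, 17.0 kcal/mol at ωB97M-V/def2-TZVP, 17.0 kcal/mol at ωB97X-D/def2-TZVP and 15.0 kcal/mol at PBE0-D3(BJ)/def2-TZVP. The blind forecast of 20.0 kcal/mol for the barrier in electronic energy above the separated molecules at PBE0-D3(BJ)/def2-TZVP//B3LYP-D3(BJ)/ma-def2-SVP (with p functions on hydrogen) in a conductor-like polarizable continuum model of acetonitrile turned out 5.0 kcal/mol too high.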